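`CN(C)C(=O)[CH2:3][CH2:8][N+:1](C)(C)[O-:6]`

H3-O6 must form, H3-C3 must break, C8-N1 must break, and C3-C8 rises to a double bond. Those four changes are the whole job. Look at the starting material, the amine oxide `CN(C)C(=O)[CH2:3][CH2:8][N+:1](C)(C)[O-:6]`. Its negatively charged oxygen O6 sits on the positively charged nitrogen N1, and the chain runs from N1 through C8 to C3, which carries the dimethylamide group. So O6 has to pick up H3 from C3, and N1 has to part from C8. What comes away is dimethylhydroxylamine, `CN(C)O`, and what stays behind is the alkene `C=CC(=O)N(C)C`.

In the transition state of this step, the amide carbonyl group is s-cis to the forming C3-C8 double bond. The saddle point and the minima on both sides were optimised at B3LYP-D3(BJ)/def2-SVP, and every other level here is a single point on those structures. As someone deciding whether to trust a quoted barrier, I want answers to two plain questions. How high is this barrier, and how far does the number differ from level to level? What does the step cost overall at each level?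

From here on, energies are given in electronic energy at B3LYP-D3(BJ)/def2-SVP in the gas phase, unless something else is named, and a barrier is counted from the reactant at its lowest located minimum.

Take the shifts before the barriers themselves. The first single point changes the basis set alone. Set against B3LYP-D3(BJ)/def2-SVP, B3LYP-D3(BJ)/def2-TZVP//B3LYP-D3(BJ)/def2-SVP raises the barrier, counted from the reactant at its lowest located minimum, by 3.6 kcal/mol, both in electronic energy in the gas phase. The second changes the functional and keeps the original basis set. Set against B3LYP-D3(BJ)/def2-SVP, ωB97X-D/def2-SVP//B3LYP-D3(BJ)/def2-SVP raises the barrier, counted from the reactant at its lowest located minimum, by 1.3 kcal/mol, both in electronic energy in the gas phase. The remaining three levels share one functional and differ in basis set. For the first of them, set against B3LYP-D3(BJ)/def2-SVP, M06-2X/6-31G(d)//B3LYP-D3(BJ)/def2-SVP raises the barrier, counted from the reactant at its lowest located minimum, by 4.5 kcal/mol, both in electronic energy in the gas phase. For the second, set against B3LYP-D3(BJ)/def2-SVP, M06-2X/6-311+G(d,p)//B3LYP-D3(BJ)/def2-SVP raises the barrier, counted from the reactant at its lowest located minimum, by 4.7 kcal/mol, both in electronic energy in the gas phase. For the third, set against B3LYP-D3(BJ)/def2-SVP, M06-2X/def2-TZVP//B3LYP-D3(BJ)/def2-SVP raises the barrier, counted from the reactant at its lowest located minimum, by 5.0 kcal/mol, both in electronic energy in the gas phase.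

What, then, are the barriers, level by level? The reference number is an 11.7 kcal/mol barrier in electronic energy above the reactant at its lowest located minimum at B3LYP-D3(BJ)/def2-SVP in the gas phase. Next in line comes a 15.3 kcal/mol barrier in electronic energy above the reactant at its lowest located minimum at B3LYP-D3(BJ)/def2-TZVP//B3LYP-D3(BJ)/def2-SVP in the gas phase. The change of functional gives a 12.9 kcal/mol barrier in electronic energy above the reactant at its lowest located minimum at ωB97X-D/def2-SVP//B3LYP-D3(BJ)/def2-SVP in the gas phase. The closing group of three opens with a 16.1 kcal/mol barrier in electronic energy above the reactant at its lowest located minimum at M06-2X/6-31G(d)//B3LYP-D3(BJ)/def2-SVP in the gas phase. Its second member has a 16.4 kcal/mol barrier in electronic energy above the reactant at its lowest located minimum at M06-2X/6-311+G(d,p)//B3LYP-D3(BJ)/def2-SVP in the gas phase. Its third has a 16.7 kcal/mol barrier in electronic energy above the reactant at its lowest located minimum at M06-2X/def2-TZVP//B3LYP-D3(BJ)/def2-SVP in the gas phase.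

Now the two ends of the step, in the same order of levels. The reference number here is a 10.7 kcal/mol reaction energy in electronic energy between the separate, relaxed molecules of the two sides at B3LYP-D3(BJ)/def2-SVP in the gas phase. Next in line comes an 8.3 kcal/mol reaction energy in electronic energy between the separate, relaxed molecules of the two sides at B3LYP-D3(BJ)/def2-TZVP//B3LYP-D3(BJ)/def2-SVP in the gas phase. The change of functional gives a 12.6 kcal/mol reaction energy in electronic energy between the separate, relaxed molecules of the two sides at ωB97X-D/def2-SVP//B3LYP-D3(BJ)/def2-SVP in the gas phase. The closing group of three opens with a 15.6 kcal/mol reaction energy in electronic energy between the separate, relaxed molecules of the two sides at M06-2X/6-31G(d)//B3LYP-D3(BJ)/def2-SVP in the gas phase. Its second member has a 12.2 kcal/mol reaction energy in electronic energy between the separate, relaxed molecules of the two sides at M06-2X/6-311+G(d,p)//B3LYP-D3(BJ)/def2-SVP in the gas phase. Its third has a 12.2 kcal/mol reaction energy in electronic energy between the separate, relaxed molecules of the two sides at M06-2X/def2-TZVP//B3LYP-D3(BJ)/def2-SVP in the gas phase.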